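Which bonds change in `C[C@]1(CO)[NH:1][CH2:8]1>>C[C@]1(CO)[NH2+:1][CH-:8]1`, and what barrier does this step have in each of two kinds of calculation?

N1-H8 forms and C8-H8 breaks: one bond is made and one is broken. Sorted by what happens to the bonds, this step stands with steps that start from one molecule, from two public data sets, recomputed alike, in which likewise a hydrogen-nitrogen bond forms and a carbon-hydrogen bond breaks. The class takes in which changing bonds share an atom and leaves out all else in a structure; in size the members go up to 9 non-hydrogen atoms.

Start with the reactant, a single neutral molecule. It is an aziridine, a three-membered ring of N1, C8 and one further carbon. That further ring atom is a quaternary carbon, and it carries a methyl group and a hydroxymethyl group. N1 is bonded to C8 and to the quaternary carbon, carries one hydrogen and has no formal charge. C8 is a ring methylene carbon, bonded to N1 and to the quaternary carbon, and H8 is one of its two hydrogens. N1 and C8 are neighbours in the ring, so H8 passes from one ring atom to the atom next to it. In the product, N1 bears two hydrogens, the former H8 among them, and a positive formal charge. C8 bears one hydrogen and a negative formal charge.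

Barriers from the minimum at the reactant end of the path, in electronic energy, in the gas phase, on geometries optimised at B3LYP-D3(BJ)/def2-SVP. From B3LYP/def2-SVP to B3LYP-D3(BJ)/def2-SVP this step's barrier goes from 72.9 kcal/mol to 72.5 kcal/mol: by -0.4 kcal/mol. Its class, 223 steps computed alike, has a median of -0.2 kcal/mol for that change, with eight of ten from -0.6 kcal/mol to +0.2 kcal/mol: this step lies inside that span. A small median move, -0.2 kcal/mol: the allowance is what to mind; the barrier at B3LYP-D3(BJ)/def2-SVP of a next step computed alike is estimated by its barrier at B3LYP/def2-SVP with the class's median added, give or take 0.4 kcal/mol: it held in eight of ten or more of these steps. This step itself: 72.9 kcal/mol at B3LYP/def2-SVP against 72.5 kcal/mol at B3LYP-D3(BJ)/def2-SVP, 0.4 kcal/mol apart; with the median added 72.7 kcal/mol, 0.2 kcal/mol apart: within the allowance. This step is itself among the 223 steps counted.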